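Let us put the reaction on the board: `C[N:4]=[N+:6]=[N-:8].c1cc([C:9]#[CH:2])co1>>C[n:4]1[n:6][n:8][cH:2][c:9]1-c1ccoc1`. The azide `C[N:4]=[N+:6]=[N-:8]` carries a methyl group on N4, and N8 is its terminal nitrogen. The alkyne `[CH:2]#[C:9]c1ccoc1` has a hydrogen on C2 and a 3-furyl group on C9. Two bonds form, N4-C9 and N8-C2, and the reacting atoms make a ring of five atoms at the transition state.

Now we change one thing and swap the 3-furyl group for the oxazol-2-yl group, which gives the alkyne `[CH:2]#[C:9]c1ncco1`. The group sits directly on C9, an atom that gains a bond. The 3-furyl ring joins C9 through a ring carbon with a hydrogen-bearing carbon on each side. The oxazol-2-yl ring joins C9 through the carbon between its ring nitrogen and its ring oxygen.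

The forecaster pictured the 3-furyl group as electron-rich, and it reasoned that the triple bond would be a poor acceptor of electron density from the azide. It argued that the oxazol-2-yl attachment carbon would be electron-poor and would make the alkyne a better acceptor. The forecaster thought that the ring hydrogens of the 3-furyl group would have to twist away from the methyl group on N4. It judged that the ring nitrogen and oxygen of the oxazol-2-yl group would sit comfortably near that methyl group. The forecaster expected the oxazol-2-yl member to have the lower barrier, and it guessed a size for the gap.

The level is ωB97M-V/def2-TZVP//B3LYP-D3(BJ)/def2-SVP in the gas phase, the energies are given in electronic energy and a barrier is counted from the separated molecules, unless something else is named. Turning to the pair of barriers, the blind forecast that the oxazol-2-yl member would have the lower barrier holds: the barrier in electronic energy above the separated molecules at ωB97M-V/def2-TZVP//B3LYP-D3(BJ)/def2-SVP in the gas phase for the oxazol-2-yl member, 16.4 kcal/mol, is lower than that for the 3-furyl member, 19.5 kcal/mol. The blind forecast of 2.0 kcal/mol for the gap by which the oxazol-2-yl member would lie below the other, both barriers taken in electronic energy above the separated molecules at ωB97M-V/def2-TZVP//B3LYP-D3(BJ)/def2-SVP in the gas phase, came out 1.1 kcal/mol too small, which counts as a hit. Between the two members, the barrier in electronic energy above the separated molecules at ωB97M-V/def2-TZVP//B3LYP-D3(BJ)/def2-SVP in the gas phase of the 3-furyl member lies 3.1 kcal/mol above that of the oxazol-2-yl member.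

Now we go to the two saddle points. By bond order is meant the Wiberg bond order in the IAO basis, at B3LYP-D3(BJ)/def2-SVP. The group sits on C9. Our eye goes to N4-C9 and then to N8-C2. N8-C2 and N4-C9 are about equally far along at the transition state of the oxazol-2-yl member, and N8-C2 and N4-C9 are about equally far along at the transition state of the 3-furyl member. Setting the members side by side, the two members are about the same in the mean share of their change in bond order that the two forming bonds have made, the share of its change in bond order that N4-C9 has made and the share of its change in bond order that N8-C2 has made, all at the transition state. On the position along the path, the transition state is early in both members.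

How evenly do the two new bonds change? The synchronicity at the transition state of the 3-furyl member, 0.91, is smaller than that at the transition state of the oxazol-2-yl member, 1.00.

Where does the step end? Each member closes to a five-membered ring, drawn here for the 3-furyl case as `C[n:4]1[n:6][n:8][cH:2][c:9]1-c1ccoc1`, with the methyl group on N4 and the varied group on C9. The reaction energy in electronic energy between the separate, relaxed molecules of the two sides at ωB97M-V/def2-TZVP//B3LYP-D3(BJ)/def2-SVP in the gas phase for the oxazol-2-yl member, -80.1 kcal/mol, is lower than that for the 3-furyl member, -74.6 kcal/mol.

For the method that supplied the geometries, the barrier in electronic energy above the separated molecules at B3LYP-D3(BJ)/def2-SVP in the gas phase for the oxazol-2-yl member, 10.2 kcal/mol, is lower than that for the 3-furyl member, 13.8 kcal/mol.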